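Exam question: for the step `CC(C)[n:8]1[n:2][n:9][c:4](C(F)(F)F)[n:7]1>>CC(C)[N-:8][N+:7]#[C:4]C(F)(F)F.[N:2]#[N:9]`, how high is the barrier, how long are C4-N9 and N8-N2 at the transition state, and does that transition state stand nearer the reactant or nearer the product?

The forecaster could see the structures, the bonds that change, the level, the medium and what was asked, and it could see no number from the calculation. The step drawn here, read from left to right, is a loss of dinitrogen from a 2,5-disubstituted tetrazole to a nitrile imine.

The drawing gives the following facts. The reactant is a five-membered ring of four nitrogens and one carbon. Going round from N8, the ring runs N8, N2, N9, C4, N7 and back to N8. N8 bears the isopropyl group, and C4 bears the trifluoromethyl group. Two ring bonds break, C4-N9 and N8-N2, so N2 and N9 leave as dinitrogen. N8, N7 and C4 remain as an open chain, drawn with a triple bond between N7 and C4, a positive formal charge on N7 and a negative formal charge on N8.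

The barrier comes first. The forecaster reasoned that the ring would give up its stabilisation on the way up. It reasoned that the trifluoromethyl group on C4 would do nothing to support the developing product and would push the barrier up. The forecaster expected the products to lie above the reactant in electronic energy because the product dipole would be a high-energy species. The forecaster inferred its figure for the barrier from these points.

Next come the two lengths. The forecaster expected C4-N9 to be the longer of the two breaking bonds at the transition state. It reasoned that C4 would have to rehybridise toward a linear geometry and that the carbon bearing the trifluoromethyl group would let go of N9 readily. N8-N2 was thought to lag somewhat because lone-pair repulsion should already have weakened it, but that reasoning is mistaken, since a weakened bond breaks more readily, not less.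

The last item is the look of the transition state. The forecaster judged it to be late because the products should lie above the reactant and both bonds should be stretched a lot.

Now the calculation. Unless something else is named, an energy here is an electronic energy at B3LYP-D3(BJ)/def2-TZVP on geometries from B3LYP-D3(BJ)/def2-SVP in the gas phase, and a barrier is counted from the minimum at the reactant end of the path. The two ends of the path come apart by a reaction energy of 17.4 kcal/mol in electronic energy between the minima at the two ends of the path at B3LYP-D3(BJ)/def2-TZVP//B3LYP-D3(BJ)/def2-SVP in the gas phase. Next comes the surrounding medium. Going from the gas phase to the SMD (solvation model based on density) continuum model of toluene at B3LYP-D3(BJ)/def2-SVP, in electronic energy, raises the barrier, counted from the minimum at the reactant end of the path, by 2.7 kcal/mol, and going from the gas phase to the SMD (solvation model based on density) continuum model of acetonitrile at B3LYP-D3(BJ)/def2-SVP, in electronic energy, raises the barrier, counted from the minimum at the reactant end of the path, by 4.7 kcal/mol. As for the height of the climb itself, the barrier in electronic energy above the minimum at the reactant end of the path in the gas phase, always with the saddle point and the minima on both sides as optimised at B3LYP-D3(BJ)/def2-SVP, comes to 45.7 kcal/mol at B3LYP-D3(BJ)/def2-SVP, 44.8 kcal/mol at B3LYP-D3(BJ)/6-31G(d), 55.0 kcal/mol at PBE0-D3(BJ)/def2-SVP, 57.0 kcal/mol at ωB97X-D/def2-SVP and 42.1 kcal/mol at B3LYP-D3(BJ)/def2-TZVP. The blind forecast of 44.0 kcal/mol for the barrier in electronic energy above the minimum at the reactant end of the path at B3LYP-D3(BJ)/def2-TZVP//B3LYP-D3(BJ)/def2-SVP in the gas phase was 1.9 kcal/mol too high, which counts as a hit.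

The saddle point between the two ends has a single imaginary frequency of 425i cm-1, and the path has a single stage. Among the ring bonds, the optimised structures have C4-N9 measuring 1.35 Å at the reactant end of the path and C4-N9 measuring 1.79 Å at the transition state. The forecast of 2.05 Å for C4-N9 was 0.26 Å too long. The nitrogen-nitrogen bond of the pair goes from N8-N2 measuring 1.33 Å at the reactant end of the path to N8-N2 measuring 2.27 Å at the transition state. The forecast of 1.85 Å for N8-N2 was 0.42 Å too short.

In the motion across the saddle point, C4-N9 makes up 90% of the stretching of the two breaking bonds in the imaginary mode, and N8-N2 makes up 10% of the stretching of the two breaking bonds in the imaginary mode.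

The electronic structure comes next. The charges are IAO charges and the bond orders are of Wiberg's kind, in the IAO basis, at B3LYP-D3(BJ)/def2-SVP. The charge on the ring nitrogen bearing the isopropyl group goes from 0.15 e on N8 at the reactant end of the path to -0.17 e on N8 at the transition state. At the saddle point the breaking bonds stand at a bond order of 0.51 for C4-N9 and a bond order of 0.27 for N8-N2. The three other bonds on the list of changes stand at a bond order of 1.79 for C4-N7, a bond order of 2.58 for N2-N9 and a bond order of 1.55 for N7-N8.

The remaining question is position along the path. C4-N9 has covered 63% of the way to its product bond order, and N8-N2 has covered 80% of the way to its product bond order. Along the path C4-N9 lags behind N8-N2. The two breaking bonds have made 71% of their change in bond order on average at the transition state. The blind forecast that the transition state would be late holds: the transition state is late.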